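`[CH:1]#[N+:7][NH-:3].CC(C)(C)[CH:5]=[CH2:2]`

The ring in which the bonds change holds five reacting atoms at the saddle point, C1, N7, N3, C2 and C5, and the reaction is `[CH:1]#[N+:7][NH-:3].CC(C)(C)[CH:5]=[CH2:2]>>CC(C)(C)[C@H:5]1[CH:1]=[N:7][NH:3][CH2:2]1`. The step drawn here, read from left to right, is a 1,3-dipolar cycloaddition of a nitrile imine to an alkene.

The nitrile imine, `[CH:1]#[N+:7][NH-:3]`, is a chain of three heavy atoms. C1 carries one hydrogen and a triple bond to N7. N7 carries the formal plus charge and a single bond to N3. N3 carries one hydrogen and the formal minus charge. Both ends of this chain bear hydrogen as their one substituent.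

The alkene, `CC(C)(C)[CH:5]=[CH2:2]`, has its double bond between C5 and C2. C5 carries one hydrogen and a tert-butyl group, a quaternary carbon with three methyl groups on it. C2 is the methylene end, with two hydrogens.

Two bonds form. C1-C5 joins the carbon end of the nitrile imine to the substituted alkene carbon. N3-C2 joins the nitrogen end of the nitrile imine to the methylene end of the alkene. C5-C2 drops to a single bond. C1-N7 is a triple bond as drawn on the left and a double bond as drawn on the right. N7-N3 is drawn single on both sides. The two formal charges are absent from the drawn product.

What is new in the product, `CC(C)(C)[C@H:5]1[CH:1]=[N:7][NH:3][CH2:2]1`, is a ring of C5, C1, N7, N3 and C2. C5 now bears the tert-butyl group and one hydrogen, and it is a drawn stereocentre. C1 and N3 bear one hydrogen each, and C2 bears two.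

B3LYP-D3(BJ)/def2-SVP, gas phase, for energies, geometries and harmonic frequencies alike; in this class two molecules meet at the saddle point, and both barriers count from the separated molecules. Zero-point energy is what a molecule's vibrations keep at absolute zero; a barrier takes in its change from starting point to saddle point. A correction of +1.3 kcal/mol leads from 6.0 kcal/mol in electronic energy to 7.3 kcal/mol with zero-point energy. Over 176 counted reactions of the class: a median of +1.4 kcal/mol, +0.8 kcal/mol to +1.6 kcal/mol for four in five. What to try on a further reaction of the class: add 1.4 kcal/mol, allow a margin of 0.6 kcal/mol; at least four cases in five stayed inside that. Here: 6.0 kcal/mol plus 1.4 kcal/mol makes 7.4 kcal/mol, against 7.3 kcal/mol computed: 0.1 kcal/mol apart, inside the margin.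

How often such an estimate holds was counted on some computed cases of the class; for further cases it may hold less often.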